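Question: what does this step do to its bonds, and how far does its barrier depend on the method of calculation, for this step and for a next one of its class?

In `C/[N+:1]([O-:4])=[CH:9]/c1ccc(F)cc1.C/[CH:3]=[CH:2]/C=O>>C[N:1]1[O:4][C@@H:3](C)[C@H:2](C=O)[C@H:9]1c1ccc(F)cc1`, N1 of the nitrone bears a methyl group and a formal positive charge, O4 bears a formal negative charge, and C9 bears one hydrogen and a phenyl ring with fluorine in the para position. The partner is an unsaturated aldehyde: C3 bears a methyl group and one hydrogen, C2 bears a formyl group and one hydrogen, and these two carbons share a double bond with the methyl and formyl groups drawn trans. As drawn, from left to right, this step is a 1,3-dipolar cycloaddition of a nitrone to an alkene.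

The nitrone reacts through the chain C9, N1 and O4, and the alkene through C2 and C3. Across the double bond between N1 and C9, the methyl group and the aryl ring are drawn trans. Two bonds form. C9-C2 joins the aryl-bearing carbon of the nitrone to the formyl-bearing carbon of the alkene. O4-C3 joins the nitrone oxygen to the methyl-bearing carbon of the alkene. C9-N1 drops to a single bond, and C2-C3 drops to a single bond. At the saddle point the reacting atoms form a ring of five atoms, and the shape is endo, with the formyl group's carbonyl s-cis to the reacting C2-C3 double bond.

What is new in the product is a neutral ring of five atoms, closed through N1, O4, C3, C2 and C9, in which C3, C2 and C9 are stereocentres with their configurations as drawn.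

Both barriers are electronic energies in the gas phase, counted from the separated molecules, on geometries from B3LYP-D3(BJ)/def2-SVP.

At B3LYP-D3(BJ)/def2-SVP this step's barrier is 4.5 kcal/mol, at ωB97M-V/def2-TZVP 8.7 kcal/mol: a move by +4.2 kcal/mol.

Over 299 steps of the class, computed alike, that change has a median of +5.3 kcal/mol; its middle eight tenths run from +4.1 kcal/mol to +6.8 kcal/mol: this step lies inside that span.

Add the class's median to a barrier at B3LYP-D3(BJ)/def2-SVP: in eight of ten or more of these steps the sum lay within 1.5 kcal/mol of the barrier at ωB97M-V/def2-TZVP; on a next step of the class allow for as much.

This step's own sum, 9.8 kcal/mol, misses its barrier at ωB97M-V/def2-TZVP by 1.1 kcal/mol: within the allowance; taken as it is, the barrier at B3LYP-D3(BJ)/def2-SVP misses that at ωB97M-V/def2-TZVP by 4.2 kcal/mol; this step is one of the 299 steps counted.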